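Start with the bonds to be made and the bonds to be cut back, all labelled on their atoms in the drawn step: `CC[C:3](C)=[N+:6]=[N-:1].C1[CH:8]=[CH:2]1>>CC[C@:3]1(C)[N:6]=[N:1][C@@H:2]2C[C@H:8]12`. The step drawn here, read from left to right, is a 1,3-dipolar cycloaddition of a diazo compound to an alkene.

Reading across the arrow, C3-C8 forms and N1-C2 forms. These are the two new bonds, and they tie the two molecules to each other at both ends of the diazo chain. Nothing is cut right through on this drawing. C3-N6 drops to a single bond. C8-C2 drops to a single bond. N6-N1 is drawn as a double bond on both sides of the arrow.

Now look at what sits at each reacting atom, the way one looks over a substrate before planning a reaction. The diazo partner is `CC[C:3](C)=[N+:6]=[N-:1]`. Its carbon, C3, has no hydrogen on it: it carries a methyl group and an ethyl group, and it is doubly bonded to N6. N6 bears the formal plus charge. N1, at the end of the chain, bears the formal minus charge and has no substituent at all.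

The alkene partner is `C1[CH:8]=[CH:2]1`, which is cyclopropene: a three-membered ring made of C8, C2 and one methylene carbon. C8 and C2 share the double bond, and each bears one hydrogen. Neither carries any other group, and the methylene carbon stands next to both of them. As drawn, C8 and C2 carry the same groups.

The product is `CC[C@:3]1(C)[N:6]=[N:1][C@@H:2]2C[C@H:8]12`. Both formal charges are gone from the drawing. C3, N6, N1, C2 and C8 now make up a new ring, with the double bond between the two nitrogens, and the three-membered ring stays in place, sharing C8-C2 with the new ring. C3 ends up with four carbon or nitrogen neighbours and no hydrogen: the methyl group, the ethyl group, N6 and C8. C2 and C8 each keep their hydrogen and their methylene neighbour.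

At the saddle point the reacting atoms form a ring of five atoms.

How far a bond has come means the share that it has made of its change in Wiberg bond order between the path's two ends; energies are electronic, at B3LYP-D3(BJ)/def2-SVP, in the gas phase, counted from the complex of the two partners. The step has a barrier of 7.7 kcal/mol and a reaction energy of -57.0 kcal/mol. The saddle point has C3-C8 at 2.32 Å (bond order 0.26) and N1-C2 at 2.43 Å (bond order 0.21). On the mean the two forming bonds have come 23% of their way at the saddle point; the 657 steps of its class computed alike show a median of 34%, eight of ten between 27% and 39%: this step lies under the lower end of that span. Up to a reaction energy of -23.3 kcal/mol, their median, these steps make up the more downhill half, with saddle points at a median of 32%; the other half at 37%: in this class the bonds have come less far at the saddle points of the more downhill steps; this step is of the more downhill half. Its class beside two others computed alike, in the order of their median reaction energies; each gives that median and the median of how far the bonds have come at the saddle points: a 1,3-dipolar cycloaddition of a nitrile oxide to an alkene, 1,461 steps: -34.6 kcal/mol, 26%; this step's class, 657 steps: -23.3 kcal/mol, 34%; a 1,3-dipolar cycloaddition of nitrous oxide to an alkene, 71 steps: +0.9 kcal/mol, 42%. Within 7 points of the median of this step's class: there lie eight of ten or more of its steps, and so much a next step of the class has to allow for; less far the more downhill that next step is. For steps of this kind the more reliable ωB97M-V/def2-TZVP puts the reaction energy about 8 kcal/mol lower than B3LYP-D3(BJ)/def2-SVP does, which would make it about -65 kcal/mol for this step. At ωB97M-V/def2-TZVP the median reaction energy for this step's class would be about -31 kcal/mol in place of -23.3 kcal/mol. At ωB97M-V/def2-TZVP the median reaction energy for the 1,3-dipolar cycloaddition of a nitrile oxide to an alkene would be about -45 kcal/mol in place of -34.6 kcal/mol. At ωB97M-V/def2-TZVP the median reaction energy for the 1,3-dipolar cycloaddition of nitrous oxide to an alkene would be about -5 kcal/mol in place of +0.9 kcal/mol, so over half of the steps counted for it are downhill, not uphill.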